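`C[C:4](=[CH2:3])[CH-:7][N+:1](Cc1ccccc1)=[CH2:8]>>C[C:4]1=[CH:7][N:1](Cc2ccccc2)[CH2:8][CH2:3]1`

`C[C:4](=[CH2:3])[CH-:7][N+:1](c1ccc(C#N)cc1)=[CH2:8]>>C[C:4]1=[CH:7][N:1](c2ccc(C#N)cc2)[CH2:8][CH2:3]1`

The two reactions shown share their class: either one, taken from left to right as drawn, is a 1,5-electrocyclisation of a C-vinyl azomethine ylide.

The benzyl member and the 4-cyanophenyl member share the same open chain of five atoms on the left-hand side: C3, C4, C7, N1 and C8. In each, C3 is a methylene end double-bonded to C4, C4 carries a methyl group, C7 bears a formal negative charge, and N1 bears a formal positive charge and a double bond to the methylene carbon C8. The right-hand side of each member is a neutral five-membered ring containing one nitrogen. C8-C3 is the new bond, and it closes that ring through N1, C7, C4, C3 and C8. No bond breaks. C4-C3 drops to a single bond, N1-C8 drops to a single bond, and C7-C4 rises to a double bond. The formal charges on C7 and N1 are gone.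

The changed group sits on N1 on both sides, on an atom whose bonds change and next to C8, one end of the new bond. In the benzyl member a methylene carbon links N1 to a phenyl ring. In the 4-cyanophenyl member the ring is bonded to N1 directly, and the cyano group stands on the ring carbon opposite that bond.

The four numbers rest on the structures optimised at B3LYP-D3(BJ)/def2-SVP; only the level changes; the reaction energies stay electronic and in the gas phase; which member has the lower, that is the more negative, reaction energy is said only for differences above 1.0 kcal/mol; both reaction energies are defined alike: the difference between the reactant and the product, each at its lowest located minimum, with the left-hand side subtracted. At B3LYP/def2-SVP the reaction energy of the benzyl member is -40.1 kcal/mol and that of the 4-cyanophenyl member -49.8 kcal/mol; the difference comes to 9.7 kcal/mol, and the lower value belongs to the 4-cyanophenyl member. For the reaction energy at B3LYP-D3(BJ)/def2-SVP the calculation returns -39.4 kcal/mol for the benzyl member and -49.7 kcal/mol for the 4-cyanophenyl member; the two differ by 10.3 kcal/mol, with the 4-cyanophenyl member the lower. The difference, the 4-cyanophenyl member's reaction energy less the benzyl member's, is itself a reaction energy: that of a formal exchange, the 4-cyanophenyl member's reaction run forwards and the benzyl member's run backwards. The benzyl member's reaction energy shifts by +0.7 kcal/mol between B3LYP/def2-SVP and B3LYP-D3(BJ)/def2-SVP; the 4-cyanophenyl member's shifts by +0.1 kcal/mol: the difference goes from -9.7 kcal/mol to -10.3 kcal/mol, a change of 0.6 kcal/mol. In this class, where 154 pairs of 112 reactions are counted, a pair's difference changes by a median of 0.2 kcal/mol, against 0.6 kcal/mol for a reaction energy alone, both as sizes; in eight pairs out of ten the change is 0.8 kcal/mol or less; for the 129 pairs that can be ranked at B3LYP/def2-SVP, the ranking at B3LYP-D3(BJ)/def2-SVP is the same in 126, reversed in none and too close to call in 3; this pair is one of the pairs counted for the class. If a further pair from the class is to be judged, estimate the difference at B3LYP-D3(BJ)/def2-SVP by the one at B3LYP/def2-SVP; eight times out of ten the two lie within 0.8 kcal/mol; in 126 of the 129 ranked pairs the lower member stays the same; single reaction energies are shifted at least twice as much, 0.6 kcal/mol against 0.2 kcal/mol in the median; the counts compare one setting with the other and give no verdict on either level. For this pair the rule is off by 0.6 kcal/mol, a miss within the 0.8 kcal/mol that covers eight pairs in ten; at B3LYP/def2-SVP as at B3LYP-D3(BJ)/def2-SVP, the lower reaction energy belongs to the 4-cyanophenyl member.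

How often such an estimate holds was counted on some computed cases of the class; for further cases it may hold less often.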